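`C[n:9]1[n:3][n:2][c:1](-c2ccc(-c3cccc(Cl)c3)cc2)[n:6]1`

The structures as drawn put a methyl group on N9 and a substituted phenyl ring on C1: `C[n:9]1[n:3][n:2][c:1](-c2ccc(-c3cccc(Cl)c3)cc2)[n:6]1>>C[N-:9][N+:6]#[C:1]c1ccc(-c2cccc(Cl)c2)cc1.[N:3]#[N:2]`. The step drawn here, read from left to right, is a loss of dinitrogen from a 2,5-disubstituted tetrazole to a nitrile imine.

The reactant holds a five-membered ring of four nitrogen atoms and one carbon atom, and it is drawn with no formal charges. Around that ring the atoms run N9, N3, N2, C1, N6 and back to N9. N9 and C1 are therefore the two substituted ring atoms, each bonded to N6, while N3, N2 and N6 carry no substituent. The phenyl ring on C1 bears, para to C1, a second phenyl ring, and this second ring has a chlorine atom meta to the link between the two rings. The methyl group, both phenyl rings and the chlorine atom reappear unchanged in the product as drawn.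

Two bonds of the ring break, C1-N2 and N9-N3. They are the two bonds that tie the pair N3 and N2 to the remainder of the ring, so this pair leaves as a separate molecule, `[N:3]#[N:2]`, with N3-N2 drawn as a triple bond. The remaining atoms form the open chain `C[N-:9][N+:6]#[C:1]c1ccc(-c2cccc(Cl)c2)cc1`. In it, C1-N6 is drawn as a triple bond, C1 bears the aryl group, N6 bears a formal positive charge, and N9 bears the methyl group and a formal negative charge. The drawn structures give the start and the end of the step and leave open how the two breaking bonds are timed.

On geometries from B3LYP-D3(BJ)/def2-SVP throughout: electronic energies in the gas phase, with barriers from the reactant at its lowest located minimum. At M06-2X/def2-TZVP this step's barrier is 50.9 kcal/mol, at ωB97M-V/def2-TZVP 52.1 kcal/mol: a move by +1.2 kcal/mol. The class's own record, 171 steps computed alike: a median move of +1.3 kcal/mol, eight of ten from +0.7 kcal/mol to +1.8 kcal/mol: this step lies inside that span. The barrier at M06-2X/def2-TZVP with the class's median added came within 0.6 kcal/mol of the barrier at ωB97M-V/def2-TZVP in eight of ten or more of these steps: allow for as much on a next step of the class. For this step the sum is 52.2 kcal/mol and the barrier at ωB97M-V/def2-TZVP 52.1 kcal/mol: 0.1 kcal/mol apart, within the allowance; without the median added the miss is 1.2 kcal/mol; this step is one of the 171 steps counted.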